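In `Cc1ccc(C[C:3]#[CH:4])cc1.C1CO[BH:1]O1>>Cc1ccc(C/[CH:3]=[CH:4]/[B:1]2OCCO2)cc1`, C4 is the terminal carbon of the alkyne and bears one hydrogen. C3, its neighbour, bears a methylene group that links it to a benzene ring with a methyl group in the para position. B1 bears H1 and two oxygen atoms, and these oxygens tie it into a five-membered ring closed by two methylene groups. Reading across the arrow, C4-B1 forms, C3-H1 forms and B1-H1 breaks, all in the same step. The link between the two alkyne carbons is drawn triple on the left and double on the right. As drawn, from left to right, this step is a hydroboration of an alkyne by a free monomeric borane, boron and hydrogen adding to one side over four centres.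

The saddle point of this step and the minima on both sides were optimised at B3LYP-D3(BJ)/def2-SVP in the gas phase. Each other level discussed here is a single-point energy on those same structures, with no new optimisation behind it. The case therefore concerns one saddle point at several levels, and its claims end there. Two questions are open. How far does the barrier differ from that of the optimisation level at each of the others? And how large is the reaction energy at each of them? Unless something else is named, an energy here is an electronic energy at B3LYP-D3(BJ)/def2-SVP in the gas phase and a barrier is counted from the complex of the two partners.

What part does the dispersion term play in the barrier? At B3LYP-D3(BJ)/def2-SVP, in electronic energy, the D3(BJ) dispersion term raises the barrier, counted from the complex of the two partners, by 1.8 kcal/mol. Take next a change of basis set alone, with the functional kept. With B3LYP-D3(BJ)/def2-SVP as the reference, B3LYP-D3(BJ)/def2-TZVP//B3LYP-D3(BJ)/def2-SVP gives a barrier, counted from the complex of the two partners, that is 2.8 kcal/mol higher, in electronic energy in the gas phase. The next level exchanges the functional and the basis set in one move. With B3LYP-D3(BJ)/def2-SVP as the reference, PBE0-D3(BJ)/def2-TZVP//B3LYP-D3(BJ)/def2-SVP gives a barrier, counted from the complex of the two partners, that is 4.8 kcal/mol lower, in electronic energy in the gas phase. Another functional then enters on two basis sets, taken in turn. With B3LYP-D3(BJ)/def2-SVP as the reference, ωB97X-D/6-311+G(d,p)//B3LYP-D3(BJ)/def2-SVP gives a barrier, counted from the complex of the two partners, that is 1.5 kcal/mol higher, in electronic energy in the gas phase. The same functional on the other basis set closes the series of shifts. With B3LYP-D3(BJ)/def2-SVP as the reference, ωB97X-D/def2-SVP//B3LYP-D3(BJ)/def2-SVP gives a barrier, counted from the complex of the two partners, that is 1.6 kcal/mol lower, in electronic energy in the gas phase.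

Now the barriers themselves, level by level in the same sequence. Keeping the structures of the saddle point and of the minima on both sides as B3LYP-D3(BJ)/def2-SVP gave them, the barrier in electronic energy above the complex of the two partners in the gas phase is 38.4 kcal/mol at B3LYP-D3(BJ)/def2-SVP, 36.6 kcal/mol at B3LYP/def2-SVP, 41.2 kcal/mol at B3LYP-D3(BJ)/def2-TZVP, 33.6 kcal/mol at PBE0-D3(BJ)/def2-TZVP, 39.9 kcal/mol at ωB97X-D/6-311+G(d,p) and 36.8 kcal/mol at ωB97X-D/def2-SVP.

The second question concerns the two ends of the path. The calculation assigns the optimised minima a reaction energy that comes to -44.8 kcal/mol between the minima at the two ends of the path, in electronic energy at B3LYP-D3(BJ)/def2-SVP in the gas phase. Beside it stands a reaction energy that comes to -48.7 kcal/mol between the minima at the two ends of the path, in electronic energy at B3LYP/def2-SVP//B3LYP-D3(BJ)/def2-SVP in the gas phase. The change of basis set gives a reaction energy that comes to -42.5 kcal/mol between the minima at the two ends of the path, in electronic energy at B3LYP-D3(BJ)/def2-TZVP//B3LYP-D3(BJ)/def2-SVP in the gas phase. Next in the sequence is a reaction energy that comes to -47.8 kcal/mol between the minima at the two ends of the path, in electronic energy at PBE0-D3(BJ)/def2-TZVP//B3LYP-D3(BJ)/def2-SVP in the gas phase. Then comes a reaction energy that comes to -43.6 kcal/mol between the minima at the two ends of the path, in electronic energy at ωB97X-D/6-311+G(d,p)//B3LYP-D3(BJ)/def2-SVP in the gas phase. The final entry is a reaction energy that comes to -46.3 kcal/mol between the minima at the two ends of the path, in electronic energy at ωB97X-D/def2-SVP//B3LYP-D3(BJ)/def2-SVP in the gas phase.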